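Student: How far along its path does the saddle point of this step lie, and where does that put it among steps of its kind?

Tutor: Let us begin with the groups that sit on and next to the labelled atoms in the reaction as drawn: `COC(=O)[C@:6]12[C@@H](c3ccoc3)C[C@H:3]([CH:9]=[CH:4]1)[O:2][C:7]2=O>>COC(=O)[C:6]1=[CH:4][CH:9]=[CH:3]C[C@@H]1c1ccoc1.O=[C:7]=[O:2]`. The step drawn here, read from left to right, is a retro-Diels-Alder loss of carbon dioxide from the bicyclic adduct of a 2-pyrone and an alkene.

Take the adduct atom by atom. C6 carries the methyl ester group and three further carbons: C7, C4 and a ring carbon that bears a furan ring and one hydrogen. C7 is the lactone carbonyl carbon, joined to C6, to O2 and to its own carbonyl oxygen. O2 links C7 to C3. C3 carries one hydrogen and is joined to O2, to C9 and to a methylene group, and that methylene group is joined to the furan-bearing carbon. C4 and C9 each carry one hydrogen and share a carbon-carbon double bond. So C6 and C3 are the two bridgeheads, and three bridges run between them: C7 with O2, C4 with C9, and the furan-bearing carbon with the methylene group.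

Now the changes. Two bonds break: C6-C7 and C3-O2. These two cuts free C7 and O2 from the frame, and with the carbonyl oxygen they leave as carbon dioxide, `O=[C:7]=[O:2]`. In that molecule O2-C7 rises to a double bond. What remains of the frame is a single carbocycle, `COC(=O)[C:6]1=[CH:4][CH:9]=[CH:3]C[C@@H]1c1ccoc1`. Within it C6-C4 rises to a double bond, C9-C3 rises to a double bond, and C4-C9 drops to a single bond. The carbocycle holds six atoms, and the product is a cyclohexadiene. The ester group now stands on C6, one end of that diene, and the neighbouring furan-bearing carbon is still a saturated ring carbon with its hydrogen. C3 is the other end of the diene and keeps the methylene group as its neighbour. Of the three stereocentres drawn in the reactant, the furan-bearing carbon keeps its mark in the product, and C6 and C3 are drawn there as plain diene carbons. The methyl ester group and the furan ring are drawn alike on both sides of the arrow.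

Energies are electronic, at B3LYP-D3(BJ)/def2-SVP in the gas phase, counted from the minimum at the reactant end of the path; how far a bond has come means the share made of its change in Wiberg bond order between the path's two ends. The barrier comes to 29.3 kcal/mol, the reaction energy to -14.0 kcal/mol. At the saddle point C6-C7 measures 1.82 Å (bond order 0.56) and C3-O2 measures 2.15 Å (bond order 0.28). The 246 steps of its class, computed alike, have a median of 54% for how far the two breaking bonds have come at the saddle point, and eight of ten lie between 53% and 55%; here it is 54% on the mean: this step lies at that median. These steps split at their median reaction energy, -9.5 kcal/mol: the more downhill half has its saddle points at a median of 54%, the other half at 54%: within a point of each other: in this class the two halves do not part; this step is of the more downhill half. Beside two other classes computed alike, from the most downhill on, each with its median reaction energy and the median of how far the bonds have come at its saddle points: a gas-phase insertion of a singlet carbene into the O-H bond of a single alcohol molecule, 86 steps: -65.5 kcal/mol, 48%; this step's class, 246 steps: -9.5 kcal/mol, 54%; a loss of dinitrogen from a 2,5-disubstituted tetrazole to a nitrile imine, 328 steps: +20.2 kcal/mol, 68%. Over the steps of this step's class the bond in C6-C7's place is the further along at the saddle point in 0 of every 100, the one in C3-O2's place in 100; in 0 the two are level or no call can be made; in this step C3-O2 is the further along. A next step of this step's class has one point to allow for around the class's median: eight of ten or more of its steps keep within that. On the same geometries the more reliable ωB97M-V/def2-TZVP gives this step a barrier of 36.5 kcal/mol and a reaction energy of -9.3 kcal/mol.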